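`C/[C:6](N)=[CH:7]\[CH:9]=[CH:2]\O`

One bond has to be made in this step: C6-C2 forms between the two ends of the four-carbon chain of `C/[C:6](N)=[CH:7]\[CH:9]=[CH:2]\O`. Along with it, C6-C7 drops to a single bond, C7-C9 rises to a double bond, and C2-C9 drops to a single bond. C6 bears a methyl group and an amino group, and C2 bears a hydroxyl group. All three groups stay on their carbons, so the product `C[C@:6]1(N)[C@H:2](O)[CH:9]=[CH:7]1` is a cyclobutene in which two neighbouring ring carbons carry them. At the saddle point the reacting atoms C6, C7, C9 and C2 form a ring of four atoms.

The drawn structures show which bonds change. They say nothing about energy. How high is the barrier to this ring closure? And how much does that number move when the level of theory is changed while the geometries are kept? Any answer needs a convention, stated once: the level is B3LYP-D3(BJ)/def2-SVP in the gas phase and the energies are given in electronic energy, unless something else is named; a barrier is counted from the minimum at the reactant end of the path.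

The saddle point and the minima on both sides of it were optimised at one level only, and every other level enters as a single point on those geometries. For the barrier, the calculation gives a direct side-by-side statement: on the geometries optimised at B3LYP-D3(BJ)/def2-SVP, the saddle point's and those of the minima on both sides, the barrier in electronic energy above the minimum at the reactant end of the path in the gas phase comes to 35.6 kcal/mol at B3LYP-D3(BJ)/def2-SVP, 36.6 kcal/mol at B3LYP/def2-SVP and 36.6 kcal/mol at M06-2X/def2-TZVP.

What of the energy of the cyclobutene against the open chain? Here the levels are taken one by one, beginning with that of the geometries. For the closure the calculation gives a reaction energy in electronic energy between the minima at the two ends of the path at B3LYP-D3(BJ)/def2-SVP in the gas phase that comes to 18.4 kcal/mol. Next in the sequence, the calculation gives a reaction energy in electronic energy between the minima at the two ends of the path at B3LYP/def2-SVP//B3LYP-D3(BJ)/def2-SVP in the gas phase that comes to 19.4 kcal/mol. With both the functional and the basis set exchanged, the calculation gives a reaction energy in electronic energy between the minima at the two ends of the path at M06-2X/def2-TZVP//B3LYP-D3(BJ)/def2-SVP in the gas phase that comes to 14.9 kcal/mol.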